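The forecaster had only the drawn structures, the list of bonds that change, and the method and medium to be used. It had no energy, no distance and no picture of the saddle point. What anyone can read from the drawing is this. The reactant `CNC(=O)[C:5]([N:1](C)[CH2:3][CH:2]=[CH2:7])=[CH2:8]` carries an allyl group and a methyl group on N1, and N1 sits on C5, which also holds the secondary amide group and a double bond to the methylene carbon C8. In the product `CNC(=O)/[C:5](=[N:1]\C)[CH2:8][CH2:7][CH:2]=[CH2:3]` the allyl group has moved. C8-C7 forms, N1-C3 breaks, C5-N1 rises to a double bond and C8-C5 drops to a single bond. Within the allyl piece, C3-C2 rises to a double bond and C2-C7 drops to a single bond. The reacting atoms N1, C3, C2, C7, C8 and C5 close a ring of six atoms at the transition state, in a chair shape.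

From that picture the forecaster reasoned toward a barrier in two directions. It thought that the amide on C5 would pull electron density away from C8 and that this should push the barrier up. Against that, the forecaster argued that the lone pair on N1 would help the bond to C3 stretch. It also expected the new imine next to the amide carbonyl to make the step strongly downhill, which should pull the barrier down. The forecaster concluded that the barrier should lie somewhat under that of the all-carbon parent rearrangement.

For the geometry, the forecaster pictured the breaking bond at nitrogen as short and polar, so it expected a limited stretch there. The forming bond between the two terminal methylene carbons was expected to stay longer than the breaking one. The forecaster judged that both bonds would be about midway through their change, and its guess for the transition state was central.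

Now the calculation, geometry to begin with. In the optimised reactant the bond to be given up shows an N1-C3 distance of 1.45 Å at the reactant end of the path, and at the saddle point the same pair of atoms has an N1-C3 distance of 1.96 Å at the transition state. On this breaking bond, the forecast of 2.00 Å for N1-C3 is 0.04 Å longer than the calculated value and counts as a hit. At the other end of the ring the structure has a C8-C7 distance of 2.16 Å, on the way to a C8-C7 distance of 1.55 Å at the product end of the path. The blind forecast of 2.25 Å for C8-C7 at the transition state is 0.09 Å longer than the calculated value and counts as a hit.

How far have the two bonds come at that point? A word on definitions is needed here: bond orders are Wiberg bond orders in the IAO basis and charges are IAO charges, at B3LYP-D3(BJ)/def2-SVP. By that count, N1-C3 stands at 51% of its change in bond order at the transition state, and C8-C7 stands at 42% of its change in bond order. On average the two forming and breaking bonds stand at 46% of their change in bond order. The four bonds that only change their order include C5-N1 with a bond order of 1.40 and C8-C5 with a bond order of 1.42, and the allyl piece has C3-C2 with a bond order of 1.39 and C2-C7 with a bond order of 1.49. As to where the saddle point lies along the way, the blind forecast that the transition state would be central holds: this is a central transition state.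

That leaves the height of the climb. For the convention, energies are given in free energy (low modes after Grimme, 1 M) at M06-2X/def2-TZVP//B3LYP-D3(BJ)/def2-SVP in the gas phase, unless something else is named, and a barrier is counted from the reactant at its lowest located minimum. The step ends with a reaction energy of -4.5 kcal/mol in free energy (low modes after Grimme, 1 M) between the separate, relaxed molecules of the two sides at M06-2X/def2-TZVP//B3LYP-D3(BJ)/def2-SVP in the gas phase. A change of surroundings was tried as well: going from the gas phase to the SMD (solvation model based on density) continuum model of toluene at B3LYP-D3(BJ)/def2-SVP, in electronic energy, moves the barrier, counted from the reactant at its lowest located minimum, by 0.4 kcal/mol, which counts as about the same. The saddle point itself stands for a barrier of 38.0 kcal/mol in free energy (low modes after Grimme, 1 M) above the reactant at its lowest located minimum at M06-2X/def2-TZVP//B3LYP-D3(BJ)/def2-SVP in the gas phase. Set against this number, the blind forecast of 27.0 kcal/mol for the barrier in free energy (low modes after Grimme, 1 M) above the reactant at its lowest located minimum at M06-2X/def2-TZVP//B3LYP-D3(BJ)/def2-SVP in the gas phase lies 11.0 kcal/mol under the calculated value.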